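In the reactant `CN(C)[NH:4]/[N:5]=[CH:9]\[CH2:3]C` the reacting atoms form a short chain. N4 bears the hydrogen H4 and a dimethylamino group. N4 is joined to N5, and N5 is doubly bonded to C9. C9 carries one hydrogen and the methylene carbon C3, which in turn carries a methyl group. The products are ethane, `C[CH3:3]`, and the dipolar fragment `CN(C)[N:4]=[N+:5]=[CH-:9]`, in which N5 is drawn with the positive and C9 with the negative formal charge. Reading reactant against products, N4-H4 breaks. C3-C9 breaks. C3-H4 forms. The whole step is `CN(C)[NH:4]/[N:5]=[CH:9]\[CH2:3]C>>C[CH3:3].CN(C)[N:4]=[N+:5]=[CH-:9]`.

From the structures alone, a forecaster reasoned as follows. It reasoned that the hydrogen must cross from N4 over N5 and C9 to C3 through a tight cyclic arrangement, and that nothing on C3 would help to carry charge or spin there. The barrier was therefore expected to be high, and the forecaster put a figure on it. The forecaster judged that a step spending two bonds for what it gains should have a saddle point like the products, that is, a late one. The forecaster argued that C3 could accept the hydrogen only once its link to C9 had weakened, so the carbon-carbon cleavage should come before the making of the new carbon-hydrogen bond. The forecaster concluded that such a sequence would amount to a path in two stages.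

Two conventions are needed to follow the path. For the energies, energies are given in electronic energy at B3LYP-D3(BJ)/def2-SVP in the gas phase, unless something else is named, and a barrier is counted from the minimum at the reactant end of the path. For the bonding, charges are IAO charges and bond orders are Wiberg bond orders in the IAO basis.

The place to begin is the start of the stretch in which the bonds change, where the question is how H4 stands between N4 and C3: at 4% of the stretch of the path in which the bonds change the electronic energy at B3LYP-D3(BJ)/def2-SVP in the gas phase is 36.5 kcal/mol above the minimum at the reactant end of the path, with C3-H4 at 1.91 Å (bond order 0.04), C3-C9 at 1.86 Å (0.90), N4-H4 at 1.01 Å (0.86).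

Where is the top of the path? In the calculation, the transition state lies at 58% of the stretch of the path in which the bonds change. The climb to it is a barrier in electronic energy above the minimum at the reactant end of the path at B3LYP-D3(BJ)/def2-SVP in the gas phase that comes to 82.0 kcal/mol. A single-point energy on the same geometries yields a barrier in electronic energy above the minimum at the reactant end of the path at ωB97M-V/def2-TZVP//B3LYP-D3(BJ)/def2-SVP in the gas phase that comes to 89.3 kcal/mol. On the height of the barrier, the blind forecast of 58.0 kcal/mol for the barrier in electronic energy above the minimum at the reactant end of the path at B3LYP-D3(BJ)/def2-SVP in the gas phase lies 24.0 kcal/mol under the calculated value. Regarding the position of the saddle point along the bond changes: the blind forecast that the transition state would be late does not hold: judged by how far the bond changes have come, the transition state is central.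

How do the three bonds share the stretch? For the carbon-carbon bond, C3-C9 reaches half of its change at 52% of the stretch of the path in which the bonds change. For the new bond to hydrogen, C3-H4 reaches half of its change at 58% of that stretch, and N4-H4 reaches half of its change at 58% of that stretch. As to sequence, the blind forecast that C3-C9 would change before C3-H4 along the path has the numbers leaning in its favour: they put C3-C9 ahead, though not by enough on every measure for a firm call. The forecast that the path would run in two stages does not hold: the path runs in one stage.

Beyond the saddle point the thing to look at is where H4 now sits and what remains between C3 and C9: at 74% of the stretch of the path in which the bonds change the electronic energy at B3LYP-D3(BJ)/def2-SVP in the gas phase is 73.6 kcal/mol above the minimum at the reactant end of the path, with C3-H4 at 1.12 Å (bond order 0.80), C3-C9 at 2.46 Å (0.11), N4-H4 at 1.59 Å (0.15).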